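Look first at what is drawn. The reactant `N#C/[CH:2]=[CH:3]/[CH:4]=[CH:6]\[CH:9]=[CH2:8]` is an open chain of six carbons, C2, C3, C4, C6, C9 and C8, with alternating double and single bonds. One end, C2, carries a cyano group and a hydrogen. The other end, C8, is a plain methylene end. The product `N#C[C@H:2]1[CH2:8][CH:9]=[CH:6][CH:4]=[CH:3]1` is a six-membered ring with the cyano group still on C2.

Which bonds have to change? C8-C2 forms, and it is the only new bond; nothing breaks. C8-C9, C6-C4 and C3-C2 each drop to a single bond. C9-C6 and C4-C3 each rise to a double bond. C2 ends up as a saturated carbon and a stereocentre, and C8 stays a methylene group, now inside the ring.

What would you say about this with no computer at hand? A forecaster who saw only the structures reasoned as follows. The forecaster pictured a single pericyclic ring closure of a triene, in which the two chain ends would join while the double bonds reorganise. Since only one bond forms, coupled smoothly to the shift of the double bonds, it reasoned that the path should run in one stage. For the barrier the forecaster thought of the closure of the unsubstituted triene as the reference. The cyano group on C2 was expected to polarise the chain and to stabilise the developing bond, so the barrier should come out a little under that reference. On the position, the forecaster argued that the gain of a sigma bond at the cost of a pi bond should push the transition state toward the reactant side, but it judged that the distortion of the chain would be roughly midway at the saddle point. Its guess was therefore a central transition state.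

Now walk along the path. Two conventions come first: energies are given in electronic energy at B3LYP-D3(BJ)/def2-SVP in the gas phase, unless something else is named, and a barrier is counted from the minimum at the reactant end of the path. Also, the bond orders are of Wiberg's kind, in the IAO basis.

Where do the chain ends stand near the top of the profile? Keep your eye on the gap between C8 and C2: 51% into the stretch of the path in which the bonds change, the electronic energy at B3LYP-D3(BJ)/def2-SVP in the gas phase stands at 19.2 kcal/mol above the minimum at the reactant end of the path; C8-C2 is 2.21 Å long (bond order 0.47). And where is the saddle point itself? In the calculation, the transition state lies at 46% of the stretch of the path in which the bonds change. On that position, the blind forecast that the transition state would be central holds: judged by how far the bond changes have come, the transition state is central.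

How high is the top? The path's own profile has a 19.5 kcal/mol barrier in electronic energy above the minimum at the reactant end of the path at B3LYP-D3(BJ)/def2-SVP in the gas phase. A single-point energy on the same geometries gives a 22.4 kcal/mol barrier in electronic energy above the minimum at the reactant end of the path at ωB97M-V/def2-TZVP//B3LYP-D3(BJ)/def2-SVP in the gas phase. The blind forecast of 29.0 kcal/mol for the barrier in electronic energy above the minimum at the reactant end of the path at B3LYP-D3(BJ)/def2-SVP in the gas phase came out 9.5 kcal/mol too high.

Next, go to the product end of the stretch and look at the same pair of atoms again: 96% into the stretch of the path in which the bonds change, the electronic energy at B3LYP-D3(BJ)/def2-SVP in the gas phase stands at 4.9 kcal/mol below the minimum at the reactant end of the path; C8-C2 is 1.72 Å long (bond order 0.92).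

One question remains: how is the change spread along the way? Regarding the shape of the path, the blind forecast that the path would run in one stage holds: along the path the bonds change in one stage.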